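`CC(=O)[N-:1]/[N+:5](C)=[N:7]/C.COC(=O)O[CH:4]=[CH2:3]`

Student: Which bonds have to be made and broken in this step, and how high is its barrier?

Tutor: The bonds to make are N7-C4 and N1-C3, in this reaction: `CC(=O)[N-:1]/[N+:5](C)=[N:7]/C.COC(=O)O[CH:4]=[CH2:3]>>COC(=O)O[C@@H:4]1[N:7](C)[N:5](C)[N:1](C(C)=O)[CH2:3]1`.

The step drawn here, read from left to right, is a 1,3-dipolar cycloaddition of an azimine to an alkene.

Start with the dipole, a chain of three nitrogens: N1, N5 and N7. N1 carries the formal negative charge and an acetyl group. N5, the middle atom, carries the formal positive charge and a methyl group, and a double bond joins it to N7. N7 carries the second methyl group. The alkene has two carbons, C4 and C3. C3 is a methylene end. C4 bears one hydrogen and the methoxycarbonyloxy group, which reaches C4 through an oxygen atom.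

N7 bonds to C4 and N1 bonds to C3, so each end of the nitrogen chain meets one end of the alkene. Nothing is drawn as breaking outright: N7-N5 drops to a single bond, and C4-C3 drops to a single bond. The transition state has the exo shape, with the methoxycarbonyloxy group as the reference group.

The product has a new five-membered ring of three nitrogens and two carbons, and the formal charges are gone. N1 now bears C3 beside its acetyl group, N7 bears C4 beside its methyl group, and C4 is a stereocentre.

In this class two molecules meet at the saddle point; level, geometries and harmonic frequencies: B3LYP-D3(BJ)/def2-SVP; ideal gases, 298.15 K, 1 atm each; barriers count from the separated molecules. A Gibbs free energy of activation adds to the electronic barrier the changes in zero-point energy, thermal enthalpy and, times minus the temperature, entropy. In electronic energy the barrier is 4.0 kcal/mol, in free energy 21.3 kcal/mol: this step's correction comes to +17.3 kcal/mol. By itself the entropy term is +16.5 kcal/mol: two molecules that moved freely are one unit at the saddle point, and that motion is now vibration. Counted over 198 of the class's steps, the correction has a median of +15.4 kcal/mol; the middle four fifths reach from +14.1 kcal/mol to +16.4 kcal/mol; the step told here lies over that range. With only the electronic barrier of a further step in hand: add 15.4 kcal/mol, keep 1.3 kcal/mol as margin; at least four of five counted steps lay inside. 4.0 kcal/mol plus 15.4 kcal/mol makes 19.4 kcal/mol; computed: 21.3 kcal/mol; the gap, 1.9 kcal/mol, lies outside the margin. This step's electronic barrier is better taken from ωB97M-V/def2-TZVP, which on the same geometries gives 11.8 kcal/mol.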